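Problem. Take the step `[H]/N=[C:8](\N[C:1](C(C)C)=[CH2:4])[CH2:3][NH2:5]>>[H]/N=[C:8]1\N[C:1]1(C(C)C)[CH3:4].[NH:5]=[CH2:3]`. How high is the barrier, and of the two bonds at C8, the forming C8-C1 and the breaking C3-C8, which is further along at the transition state? Unless something else is named, an energy here is an electronic energy at B3LYP-D3/TZVP in the gas phase, and a barrier is counted from the reactant as the data set optimised it on its own. The saddle point and the energies, at B3LYP-D3/TZVP, come from the RGD1 data set, which assigned the saddle point to this reaction with a trained classifier and reports no path followed from it at a DFT level; ours, on the data set's geometries, are the bond orders and charges, at B3LYP-D3(BJ)/def2-SVP.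

Solution. I read the drawn structures before anything else. In the reactant, C8 is the amidine carbon: it carries an imine nitrogen, an amine nitrogen that links it to C1, and the methylene C3. C3 carries the amino nitrogen N5, and H5 is one of the hydrogens on N5. C1 bears the isopropyl group and is doubly bonded to the methylene C4. In the ring product, C8, the linking nitrogen and C1 make a ring of three atoms, and C4 has become a methyl group that holds the former H5. The other product is the small imine made of C3 and N5.

So the bookkeeping is this. C4-H5 forms and C8-C1 forms. N5-H5 breaks and C3-C8 breaks. C3-N5 rises to a double bond, and C1-C4 drops to a single bond. Counting round the reacting atoms, C8, C1, C4, H5, N5, C3 and back to C8, gives a ring of six atoms at the transition state.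

What do the four forming and breaking bonds look like at the saddle point? The calculation gives lengths of 1.26 Å for C4-H5 and 1.70 Å for C8-C1 and 1.39 Å for N5-H5 and 1.96 Å for C3-C8 at the transition state.

How far has each bond at C8 come? A note on terms: by bond order is meant the Wiberg bond order in the IAO basis, by charge the IAO charge, at B3LYP-D3(BJ)/def2-SVP on the data set's geometries. For the new ring bond the calculation gives a bond order of 0.61 for C8-C1 at the transition state, and for the bond to the departing methylene it gives a bond order of 0.49 for C3-C8. As shares of the change, C8-C1 has made 65% of its change in bond order, and C3-C8 has made 48% of its change in bond order. On these two bonds: at the transition state, C3-C8 is less advanced than C8-C1.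

And the hydrogen, held between N5 and C4? Here C4-H5 has made 57% of its change in bond order at the transition state, and N5-H5 has made 61% of its change in bond order.

Where does the saddle point stand overall? The calculation finds that on average the four forming and breaking bonds stand at 58% of their change in bond order, and the saddle point is central.

How high is the climb? The calculation gives a 102.3 kcal/mol barrier in electronic energy at B3LYP-D3/TZVP in the gas phase (above the reactant as the data set optimised it on its own). What does the product side cost? The calculation gives a reaction energy of 47.6 kcal/mol in electronic energy at B3LYP-D3/TZVP in the gas phase (between the molecules of the two sides, each as the data set optimised it on its own). For the way back it gives a reverse barrier of 54.7 kcal/mol in electronic energy at B3LYP-D3/TZVP in the gas phase (above the separate products, each as the data set optimised it on its own).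

In short: a barrier of 102.3 kcal/mol in electronic energy at B3LYP-D3/TZVP in the gas phase (above the reactant as the data set optimised it on its own); C8-C1 further along than C3-C8 at the transition state.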